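The drawn reactants hold two sulfur atoms side by side, and the varied group sits directly on one of them. The 4-bromophenyl member is `[CH3:4][S:5][S@:2](=[O:1])c1ccc(Br)cc1` and the pentafluorophenyl member is `[CH3:4][S:5][S@:2](=[O:1])c1c(F)c(F)c(F)c(F)c1F`. In each, S2 carries the oxygen O1 and a benzene ring, while S5 carries a methyl group with the carbon C4. The step as drawn for the 4-bromophenyl member is `Brc1ccc([S@:2]([S:5][CH3:4])=[O:1])cc1>>[CH2:4]=[S:5].Brc1ccc([S:2][OH:1])cc1`. H4 passes from C4 to O1: H4-O1 forms, while H4-C4 and S5-S2 break. C4-S5 rises to a double bond, and S2-O1 drops to a single bond. The pentafluorophenyl member undergoes the same changes at the same named atoms.

The ring on S2 holds one bromine in the one member and five fluorines in the other. The change therefore sits on an atom that loses a bond, although the bond from S2 to the ring stays intact in the drawn step. What does this exchange do to the barrier? How far has each bond come at each transition state, and where does each step end?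

Unless something else is named, barriers are counted from the reactant at its lowest located minimum and given in electronic energy, in the gas phase, at ωB97M-V/def2-TZVP//B3LYP-D3(BJ)/def2-SVP. In the calculation, going from the 4-bromophenyl member to the pentafluorophenyl member lowers the barrier in electronic energy above the reactant at its lowest located minimum at ωB97M-V/def2-TZVP//B3LYP-D3(BJ)/def2-SVP in the gas phase by 3.5 kcal/mol, from 29.9 kcal/mol to 26.4 kcal/mol.

Turning to the two transition states, the charges are IAO charges and the bond orders are of Wiberg's kind, in the IAO basis, at B3LYP-D3(BJ)/def2-SVP. S5-S2 is the breaking bond on the atom that bears the changed group, and it is the one to take up here, with the transfer of H4 beside it. For the 4-bromophenyl member, the computed picture is plain: H4-O1, H4-C4 and S5-S2 are about equally far along at the transition state of the 4-bromophenyl member. Comparing S5-S2 with the new bond to hydrogen in the other member, at the transition state of the pentafluorophenyl member, H4-O1 and S5-S2 are about equally far along. For the two bonds at H4, at the transition state of the pentafluorophenyl member, H4-C4 and H4-O1 are about equally far along. Along the path, the transition state is central in both members. Across the reacting atoms and bonds, the two members are about the same in the mean share of their change in bond order that the three forming and breaking bonds have made, the charge on H4, the charge on C4, the charge on S5, the charge on O1 and the synchronicity, all at the transition state.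

The charge on S2, the atom bearing the changed group, stands outside that comparison. The 4-bromophenyl member carries 0.70 e on S2 at the transition state of the 4-bromophenyl member, and the pentafluorophenyl member carries 0.72 e on S2 at the transition state of the pentafluorophenyl member.

Where does the step end once the two products have separated? The reaction energy in electronic energy between the separate, relaxed molecules of the two sides at ωB97M-V/def2-TZVP//B3LYP-D3(BJ)/def2-SVP in the gas phase for the 4-bromophenyl member, 26.1 kcal/mol, is higher than that for the pentafluorophenyl member, 19.2 kcal/mol.

The method used for the geometries has its own pair of barriers: the barrier in electronic energy above the reactant at its lowest located minimum at B3LYP-D3(BJ)/def2-SVP in the gas phase for the 4-bromophenyl member, 18.3 kcal/mol, is higher than that for the pentafluorophenyl member, 16.0 kcal/mol.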